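`CC(C)C/[C:5](C)=[S+:8]/[O-:3].N#C[C:9]#[C:6]C#N>>CC(C)C[C@:5]1(C)[S:8][O:3][C:6](C#N)=[C:9]1C#N`

`C/[C:5](CC#N)=[S+:8]\[O-:3].N#C[C:9]#[C:6]C#N>>C[C@:5]1(CC#N)[S:8][O:3][C:6](C#N)=[C:9]1C#N`

As drawn, from left to right, either reaction is a 1,3-dipolar cycloaddition of a sulfine (a thiocarbonyl oxide) to an alkyne.

One change separates the two structures: C5 of the sulfine carries an isobutyl group in the isobutyl member and a cyanomethyl group in the cyanomethyl member. Each of these groups is joined to C5 through a methylene carbon. In the isobutyl member that methylene carbon is bonded to a carbon bearing two methyl groups; in the cyanomethyl member it is bonded to a cyano group. The other substituent on C5 is a methyl group in both members. The changed group sits directly on C5, one of the reacting atoms. In each sulfine, C5 is doubly bonded to S8, which has a positive formal charge and carries O3, which has a negative one. The alkyne is the same in both reactions: C9 and C6 are joined by a triple bond, and each carries a cyano group. Two bonds form, C5-C9 and O3-C6, and no bond breaks as drawn. C5-S8 drops to a single bond and C9-C6 drops to a double bond. Each product is a neutral five-membered ring of C5, S8, O3, C6 and C9, with a cyano group on C6 and another on C9. In the ring, C5 carries the methyl group and the isobutyl or cyanomethyl group.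

Which barrier is the lower is said only for gaps over 1.0 kcal/mol; both levels are asked on one set of geometries, optimised at B3LYP-D3(BJ)/def2-SVP; all barriers here are electronic energies in the gas phase; the two barriers have one kind of zero: the separated molecules.

The barriers at B3LYP-D3(BJ)/def2-SVP are 7.7 kcal/mol for the isobutyl member and 10.3 kcal/mol for the cyanomethyl member: the isobutyl member has the lower one, by 2.6 kcal/mol.

At ωB97M-V/def2-TZVP the calculation gives 16.8 kcal/mol for the isobutyl member and 19.3 kcal/mol for the cyanomethyl member: the isobutyl member has the lower one, by 2.5 kcal/mol.

With the change of level the isobutyl member's barrier moves by +9.1 kcal/mol and the cyanomethyl member's by +9.0 kcal/mol: the gap (the cyanomethyl member's barrier less the isobutyl member's) goes from +2.6 kcal/mol to +2.5 kcal/mol and so moves by 0.1 kcal/mol.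

Among 562 counted pairs that 457 reactions of the class form, 10.3 kcal/mol is the median size of a barrier's move and 0.5 kcal/mol that of a gap's; eight of ten gaps move by 1.1 kcal/mol or less; of the 276 pairs whose gap is called at B3LYP-D3(BJ)/def2-SVP, the order is kept at ωB97M-V/def2-TZVP by 214, turned round by none and too close to call for 62; this pair is among those counted.

For a further pair of this class, the estimate of the gap at ωB97M-V/def2-TZVP is the gap at B3LYP-D3(BJ)/def2-SVP, to within 1.1 kcal/mol in eight cases of ten; a barrier by itself moves by 10.3 kcal/mol in the median, at least twice as far as a gap (0.5 kcal/mol); how true either level is lies outside these numbers.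

For this pair the gap's move is 0.1 kcal/mol: within the 1.1 kcal/mol of eight in ten; the isobutyl member has the lower barrier at B3LYP-D3(BJ)/def2-SVP and at ωB97M-V/def2-TZVP alike: the order holds.

How often such an estimate holds was counted on some computed cases of the class; for further cases it may hold less often.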